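`COC(=O)[c:2]1[n:4][n:6][cH:7][n:11][n:5]1.COC[C:8]#[C:9]C`

Which bonds are new and which are gone when this azine and this alkyne combine, read atom by atom from the drawn structures?

A methyl ester group sits on C2 of the azine `COC(=O)[c:2]1[n:4][n:6][cH:7][n:11][n:5]1` and a hydrogen on C7, the other ring carbon; the alkyne `COC[C:8]#[C:9]C` carries a methyl group on C9 and a methoxymethyl group on C8. The product drawn from these two molecules is `COC[C:8]1=[C:9](C)[C@@:2]2(C(=O)OC)[N:4]=[N:6][C@@H:7]1[N:11]=[N:5]2`.

As drawn, from left to right, this step is a Diels-Alder reaction of an azine with an alkyne.

The azine is a six-membered ring of four nitrogen atoms and two carbon atoms. C2 stands between N4 and N5, C7 stands between N6 and N11, and the nitrogens form two adjacent pairs, N4 with N6 and N5 with N11. The alkyne is an open chain whose triple bond joins C8 and C9. The product is a single bridged bicyclic molecule with C2 and C7 as its bridgeheads, linked by three bridges of two atoms each: N4 and N6, N5 and N11, C9 and C8. Two bonds form: C2-C9 is a new bond, and C7-C8 is a new bond. No bond is gone outright. C9-C8 drops to a double bond. C2-N4, C2-N5, N6-C7 and N11-C7 each drop to a single bond. N4-N6 rises to a double bond, and N5-N11 rises to a double bond. C2 and C7 each have three neighbours in the azine and four in the product, where both are drawn as stereocentres.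

Each reaction energy is taken between the separate, relaxed molecules of the two sides; the comparison is of electronic energies in the gas phase; one set of geometries, optimised at B3LYP-D3(BJ)/def2-SVP, serves both levels. For this step the calculation gives a reaction energy of -31.3 kcal/mol at B3LYP/def2-SVP and of -42.9 kcal/mol at B3LYP-D3(BJ)/def2-SVP: the reaction energy shifts by -11.6 kcal/mol. Among the 182 steps counted for this class, the same change of level shifts the reaction energy by -8.8 kcal/mol in the median, by -11.0 kcal/mol to -6.9 kcal/mol in eight of ten; this step, one of those counted, lies under that span. With a further step of this class in hand, the estimate of the reaction energy at B3LYP-D3(BJ)/def2-SVP is the value at B3LYP/def2-SVP less 8.8 kcal/mol, usually to within 2.2 kcal/mol (how far that span reaches from its median); what the margin covers is the shift's spread among the counted steps, not the error of either level. Worked on this step, -31.3 kcal/mol less 8.8 kcal/mol makes -40.1 kcal/mol; at B3LYP-D3(BJ)/def2-SVP the calculation gives -42.9 kcal/mol, 2.8 kcal/mol away, outside the margin; the rule aside, 11.6 kcal/mol separates the value at B3LYP/def2-SVP from the value at B3LYP-D3(BJ)/def2-SVP.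

How often such an estimate holds was counted on some computed cases of the class; for further cases it may hold less often.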